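Question: how high is the barrier to breaking the sulfur-carbon bond in this ring, and how far does that number differ from one level of theory to another?

In the reactant `CC(C)(C)[C:3]1=[CH:9][CH:1]=[CH:6][CH2:4][S:5]1`, sulfur S5 is bonded to two ring carbons. C3 carries the tert-butyl group and a double bond to C9. C4 is a methylene carbon with no substituent, joined to C6, and C6 has a double bond to C1. The step as drawn is `CC(C)(C)[C:3]1=[CH:9][CH:1]=[CH:6][CH2:4][S:5]1>>CC(C)(C)[C:3](/[CH:9]=[CH:1]\[CH:6]=[CH2:4])=[S:5]`. As drawn, from left to right, this step is a six-electron ring opening of a 2H-thiopyran, in which the bond from sulfur to the saturated ring carbon breaks, to an open-chain thiocarbonyl compound with a cis middle double bond. S5-C4 breaks. In the drawn product, S5-C3 rises to a double bond, and C4-C6 and C1-C9 do the same, while C6-C1 and C9-C3 drop to a single bond.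

Two questions now stand open. How high does the saddle point lie above the reactant, and what energy separates the reactant from the product? A third comes with them: how far do these two numbers differ between levels?

The saddle point and the minima on both sides were optimised at B3LYP-D3(BJ)/def2-SVP, and every further level is a single point on those structures. For the answer, here the level is B3LYP-D3(BJ)/def2-SVP in the gas phase, energies are told in electronic energy and a barrier is measured from the reactant at its lowest located minimum, save where something else is named. The ring opening has a 27.7 kcal/mol barrier at B3LYP-D3(BJ)/def2-SVP in the gas phase, in electronic energy, above the reactant at its lowest located minimum. The same two ends are separated by a 15.9 kcal/mol reaction energy at B3LYP-D3(BJ)/def2-SVP in the gas phase, in electronic energy, between the reactant and the product, each at its lowest located minimum.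

The dispersion term is the first thing to take away, with the basis set kept. The calculation then arrives at a 27.7 kcal/mol barrier at B3LYP/def2-SVP//B3LYP-D3(BJ)/def2-SVP in the gas phase, in electronic energy, above the reactant at its lowest located minimum, beside a 14.3 kcal/mol reaction energy at B3LYP/def2-SVP//B3LYP-D3(BJ)/def2-SVP in the gas phase, in electronic energy, between the reactant and the product, each at its lowest located minimum. At B3LYP-D3(BJ)/def2-SVP, in electronic energy, the D3(BJ) dispersion term moves the barrier, counted from the reactant at its lowest located minimum, by 0.0 kcal/mol: the two values count as about the same.

What do a new functional and a new basis set give? The answer for the ring opening is a 33.5 kcal/mol barrier at PBE0-D3(BJ)/def2-TZVP//B3LYP-D3(BJ)/def2-SVP in the gas phase, in electronic energy, above the reactant at its lowest located minimum, with a 22.1 kcal/mol reaction energy at PBE0-D3(BJ)/def2-TZVP//B3LYP-D3(BJ)/def2-SVP in the gas phase, in electronic energy, between the reactant and the product, each at its lowest located minimum. From B3LYP-D3(BJ)/def2-SVP to PBE0-D3(BJ)/def2-TZVP//B3LYP-D3(BJ)/def2-SVP the barrier, counted from the reactant at its lowest located minimum, rises by 5.8 kcal/mol; both barriers are in electronic energy in the gas phase.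

A third functional comes in two basis sets, and the smaller name in the series goes first. Here the step has a 33.8 kcal/mol barrier at ωB97X-D/def2-SVP//B3LYP-D3(BJ)/def2-SVP in the gas phase, in electronic energy, above the reactant at its lowest located minimum and a 20.1 kcal/mol reaction energy at ωB97X-D/def2-SVP//B3LYP-D3(BJ)/def2-SVP in the gas phase, in electronic energy, between the reactant and the product, each at its lowest located minimum. From B3LYP-D3(BJ)/def2-SVP to ωB97X-D/def2-SVP//B3LYP-D3(BJ)/def2-SVP the barrier, counted from the reactant at its lowest located minimum, rises by 6.1 kcal/mol; both barriers are in electronic energy in the gas phase.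

What does the second basis set give for this functional? The step now has a 34.9 kcal/mol barrier at ωB97X-D/def2-TZVP//B3LYP-D3(BJ)/def2-SVP in the gas phase, in electronic energy, above the reactant at its lowest located minimum and a 20.5 kcal/mol reaction energy at ωB97X-D/def2-TZVP//B3LYP-D3(BJ)/def2-SVP in the gas phase, in electronic energy, between the reactant and the product, each at its lowest located minimum. From B3LYP-D3(BJ)/def2-SVP to ωB97X-D/def2-TZVP//B3LYP-D3(BJ)/def2-SVP the barrier, counted from the reactant at its lowest located minimum, rises by 7.2 kcal/mol; both barriers are in electronic energy in the gas phase.

One functional remains, and it is taken in the second basis set alone. The ring opening there has a 35.6 kcal/mol barrier at ωB97M-V/def2-TZVP//B3LYP-D3(BJ)/def2-SVP in the gas phase, in electronic energy, above the reactant at its lowest located minimum, alongside a 21.6 kcal/mol reaction energy at ωB97M-V/def2-TZVP//B3LYP-D3(BJ)/def2-SVP in the gas phase, in electronic energy, between the reactant and the product, each at its lowest located minimum. From B3LYP-D3(BJ)/def2-SVP to ωB97M-V/def2-TZVP//B3LYP-D3(BJ)/def2-SVP the barrier, counted from the reactant at its lowest located minimum, rises by 7.9 kcal/mol; both barriers are in electronic energy in the gas phase.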